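What can one tell about this step from the structures alone, and how close does that come to the calculation?

Let us begin with what the forecaster could see: the drawn structures and the bonds that change. It could see no number of the calculation. The reaction as drawn is `c1c([C@H]2C(=C([C@@H](O)[N:6]2[C@H](C(=O)O)C)O)C(=O)C)cccc1.c1c(ccc(c1)F)[CH2:9][Br:1]>>CC(=O)C1=C(O)[C@@H](O)[N@@+:6]([C@@H](C)C(=O)O)([CH2:9]c2ccc(F)cc2)[C@H]1c1ccccc1.[Br-:1]`. The drawing shows a substitution of halide by a tertiary amine. In the reactants N6 is a ring nitrogen bonded to three carbons, and C9 is a methylene carbon bonded to the fluorinated ring and to Br1. In the products N6 carries four carbons and a positive charge, and bromide is a separate ion. So N6-C9 forms and C9-Br1 breaks.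

Keep those two drawings in mind. The next few sentences give only the forecaster's reasoning, told before any calculated value. The forecaster reasoned that the step would create separated charges from neutral molecules. It expected a late and strongly polarised transition state. The forecaster argued that the branched carbons around N6 would raise the barrier. It thought the hydroxyl and acid groups would also make the lone pair a poorer nucleophile. The benzylic carbon should be a good substitution centre, and bromide should be a good leaving group. The forecaster assumed that the hydroxyl and acid protons could ease the charge separation. It concluded that these helps would offset the cost in part. It expected the nitrogen to be kept back from C9 at the transition state. It expected C9-Br1 to be stretched there.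

Now to the calculation, and I will give you each verdict beside its value. A neural network potential named OrbMol v2 supplied both geometries and energies. The scale is gas-phase electronic energy, from the complex of both partners, unless said otherwise.

How high is the step, then? The computation shows a 43.3 kcal/mol barrier. The blind guess of 27.0 kcal/mol for the barrier turned out 16.3 kcal/mol too low. The path began from one initial conformer.

Next, the two bonds that change. GFN2-xTB supplied the Wiberg bond orders and the charges. They appear with N6-C9 with a bond order of 0.41 at the saddle and C9-Br1 with a bond order of 0.37.

Lengths add a second view. The bromine side has a C9-Br1 length of 1.96 Å at the reactant end and C9-Br1 measuring 2.75 Å at the saddle point. The forecast of 2.52 Å for C9-Br1 came out 0.23 Å too short. On the nitrogen side you find N6-C9 of length 1.53 Å at the product end of the path and N6-C9 measuring 1.93 Å at the transition state. The guess of 2.10 Å for N6-C9 proved 0.17 Å too long. The potential approximates ωB97M-V with def2-TZVPD.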